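`C[N:4]=[C:2]=Nc1ccco1.C[C:5](=[O:3])[OH:1]`

The bonds to name are N4-H1, C2-O3 and O1-H1, and the reaction that holds them is `C[N:4]=[C:2]=Nc1ccco1.C[C:5](=[O:3])[OH:1]>>C[NH:4]/[C:2](=N/c1ccco1)[O:3][C:5](C)=[O:1]`. As drawn, from left to right, this step is an addition of a carboxylic acid to a carbodiimide over a ring of six, giving the O-acylisourea. Two molecules stand on the left. One is the carbodiimide, in which C2 is the carbon between two nitrogens and carries a double bond to each of them. N4 is one of these nitrogens and bears a methyl group; the other nitrogen bears a furan ring, attached at the ring carbon next to the ring oxygen. The second molecule is acetic acid, with a methyl group on C5. O3 is its carbonyl oxygen, and O1 is its hydroxyl oxygen, which holds H1. One molecule stands on the right, the product. O1-H1 breaks and the former H1 is bonded to N4 through the new N4-H1 bond, which gives N4 one hydrogen beside its methyl group. The new C2-O3 bond joins the acid's former carbonyl oxygen to the carbon of the carbodiimide. N4-C2 drops to a single bond, and the one double bond left at C2 is the one to the nitrogen with the furan ring. O3-C5 drops to a single bond and C5-O1 rises to a double bond: the two oxygens have exchanged roles, with O1 now the carbonyl oxygen and O3 the link between C5 and C2. A single level serves throughout, B3LYP-D3(BJ)/def2-SVP in the gas phase, for geometries and harmonic frequencies too; each reaction energy is the difference between the separate, relaxed molecules of the two sides: what the product side has, less what the reactant side has; in this class two molecules become one; 298.15 K, every species an ideal gas at 1 atm. A correction of +15.1 kcal/mol leads from this step's reaction energy of -22.3 kcal/mol in electronic energy to -7.2 kcal/mol in free energy. The entropy term alone comes to +13.2 kcal/mol: the product is one molecule where two moved and turned freely, and that motion is now vibration; the rest of the correction, +1.9 kcal/mol, is zero-point energy and thermal enthalpy. Across all classes, over 22,021 computed steps in which two molecules become one (none larger than 28 non-hydrogen atoms), +18.1 kcal/mol is the median correction, and from +16.1 kcal/mol to +19.7 kcal/mol lie four in five; a step of an unknown class can go by this: add 18.1 kcal/mol to its electronic reaction energy, give or take 2.0 kcal/mol. That count is mostly of cycloadditions, though, and a whole class of any kind can lie outside its margin, often at about 15 kcal/mol. The 49 steps counted for this class have their median correction at +15.1 kcal/mol, and four in five of the corrections lie between +14.5 kcal/mol and +16.5 kcal/mol; this step lies inside that range. For a further step of the class: add 15.1 kcal/mol to its electronic reaction energy to obtain the one in free energy; margin 1.4 kcal/mol, as far as that range reaches from the median; the two margins come from how far the corrections scatter; the error of the level itself is in neither. The coarser rule, worked on this step, gives -4.2 kcal/mol where the calculation has -7.2 kcal/mol: 3.0 kcal/mol apart, outside the coarser rule's margin of 2.0 kcal/mol. The class's rule on this step: -22.3 kcal/mol plus 15.1 kcal/mol gives -7.2 kcal/mol, which is the computed value to the tenth; the nearer estimate is the class's.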